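The reactant `CN(C)C(=O)[C@@H]1C[C@@H:5]2[CH:1]=[CH:4][C@H:8]1[C:2](=O)[O:3]2` is built on a six-membered carbocycle. A bridge of two atoms spans that ring: C5 carries the ring oxygen O3, and C8 carries the carbonyl carbon C2, while O3 and C2 are bonded to each other. The ring double bond joins C1 and C4, so C5 stands beside it on the side of C1 and C8 on the side of C4. The dimethylamide group sits on the ring carbon next to C8, and a methylene group links that carbon to C5.

The step as drawn is `CN(C)C(=O)[C@@H]1C[C@@H:5]2[CH:1]=[CH:4][C@H:8]1[C:2](=O)[O:3]2>>O=[C:2]=[O:3].CN(C)C(=O)[C@@H]1C[CH:5]=[CH:1][CH:4]=[CH:8]1`. The step drawn here, read from left to right, is a retro-Diels-Alder loss of carbon dioxide from the bicyclic adduct of a 2-pyrone and an alkene. C8-C2 and C5-O3 break, so two bonds break. C1-C5 and C8-C4 rise to double bonds, C4-C1 drops to a single bond, and O3-C2 rises to a double bond in the departing carbon dioxide.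

The forecaster reasoned that a pericyclic fragmentation would pass through one transition state in a single stage. The two breaking bonds should differ, however. The forecaster judged C5-O3 to be the weaker link because charge left on C5 could spread over C1 and C4. The ordinary carbon-carbon bond C8-C2 should lag behind, and the carbon-oxygen bond should run ahead. The forecaster reasoned that the driving force would be small, so the transition state should lie near the middle of the path with both bonds stretched. The forecaster assumed that the loss of carbon dioxide would need strong heating, and it guessed the barrier from that.

What follows is electronic energy at B3LYP-D3(BJ)/def2-SVP in the gas phase wherever nothing else is named, with each barrier counted from the minimum at the reactant end of the path. The charges are IAO charges and the bond orders are of Wiberg's kind, in the IAO basis. The bonds to look at are C8-C2 and C5-O3: at 51% of the stretch of the path in which the bonds change the electronic energy at B3LYP-D3(BJ)/def2-SVP in the gas phase is 30.1 kcal/mol above the minimum at the reactant end of the path, with C8-C2 at 1.75 Å (bond order 0.63), C5-O3 at 2.22 Å (0.26).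

Where does the transition state lie? The transition state lies at 52% of the stretch of the path in which the bonds change. The blind forecast that the transition state would be central holds: judged by how far the bond changes have come at the transition state, 54% on average (under 40% early, over 60% late), the transition state is central; the per cent of the stretch says where it lies on the way, which is another measure.

How high is the climb? The calculation puts it at a barrier of 37.0 kcal/mol in electronic energy above the minimum at the reactant end of the path at ωB97M-V/def2-TZVP//B3LYP-D3(BJ)/def2-SVP in the gas phase. Beside it stands a barrier of 30.1 kcal/mol in electronic energy above the minimum at the reactant end of the path at B3LYP-D3(BJ)/def2-SVP in the gas phase. The blind forecast of 32.0 kcal/mol for the barrier in electronic energy above the minimum at the reactant end of the path at B3LYP-D3(BJ)/def2-SVP in the gas phase lies 1.9 kcal/mol over the calculated value and counts as a hit.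

In what sequence do C5-O3 and C8-C2 change? The blind forecast that C5-O3 would change before C8-C2 along the path holds: along the path C5-O3 changes before C8-C2. C5-O3 is half changed at 38% of the stretch of the path in which the bonds change, and C8-C2 is half changed at 62% of that stretch.

As for the shape of the profile, the blind forecast that the path would run in one stage holds: the path has a single stage.

The same pair, C8-C2 and C5-O3, comes up once more: at 100% of the stretch of the path in which the bonds change the electronic energy at B3LYP-D3(BJ)/def2-SVP in the gas phase is 10.6 kcal/mol above the minimum at the reactant end of the path, with C8-C2 at 2.37 Å (bond order 0.08), C5-O3 at 2.56 Å (0.02). At 100% of that stretch the path is not yet at its end: the energy there lies 16.2 kcal/mol above the minimum at the product end of the path. The step has a reaction energy in electronic energy between the minima at the two ends of the path at B3LYP-D3(BJ)/def2-SVP in the gas phase that comes to -5.6 kcal/mol.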